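`CC(=O)[N-:6]/[N+:4](C)=[N:1]/C.C/[CH:3]=[CH:9]\C>>CC(=O)[N:6]1[N:4](C)[N:1](C)[C@@H:3](C)[C@H:9]1C`

`C/[N:1]=[N+:4](\C)[N-:6]C(=O)C(F)(F)F.C/[CH:3]=[CH:9]\C>>C[N:1]1[N:4](C)[N:6](C(=O)C(F)(F)F)[C@H:9](C)[C@@H:3]1C`

Each of the two reactions drawn here, read from left to right, is a 1,3-dipolar cycloaddition of an azimine to an alkene.

Same in both: the alkene partner is a cis butene, with a methyl group on each of C3 and C9, joined by a double bond. The azimine in both has a chain of three nitrogens, N1, N4 and N6. N1 carries a methyl group and is double-bonded to N4. N4 is the middle atom, carries a methyl group of its own and has the formal plus charge. N6 is singly bonded to N4 and has the formal minus charge.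

Both reactions do the same thing to these atoms. N1-C3 forms, and N6-C9 forms. N1-N4 drops to a single bond, and C3-C9 drops to a single bond. No bond breaks in the drawing.

The one change is the group on N6: an acetyl group in the acetyl member, a trifluoroacetyl group in the trifluoroacetyl member. Its carbonyl carbon is bonded directly to N6, so the group sits on an atom that gains a bond. The two groups differ at the carbon two bonds away from N6, which has three hydrogens in the acetyl member and three fluorines in the trifluoroacetyl member.

Each product is a triazolidine, a five-membered ring of N1, N4, N6, C9 and C3 with no formal charges. It has methyl groups on N1, N4, C3 and C9, and the unchanged group stays on N6.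

All barriers here come from one level, B3LYP-D3(BJ)/def2-SVP, in the gas phase; which barrier is the lower is said only for gaps over 1.0 kcal/mol; either member's barrier starts from the separated molecules; both kinds of energy are asked on one set of geometries, optimised at B3LYP-D3(BJ)/def2-SVP, with the harmonic frequencies from there; 298.15 K and 1 atm, ideal gas, are the conditions of the free energies; the free energy, unlike the electronic energy, counts that two separate molecules give up free motion to reach one saddle point. Each member's transition state is the endo one; the exo paths are not compared here.

In electronic energy the barrier is 8.2 kcal/mol for the acetyl member and 5.8 kcal/mol for the trifluoroacetyl member: the trifluoroacetyl member has the lower one, by 2.4 kcal/mol.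

The barriers in free energy are 23.7 kcal/mol for the acetyl member and 20.9 kcal/mol for the trifluoroacetyl member; the trifluoroacetyl member's is the lower by 2.8 kcal/mol.

With the change of the kind of energy the acetyl member's barrier moves by +15.5 kcal/mol and the trifluoroacetyl member's by +15.1 kcal/mol; with its sign, as the trifluoroacetyl member's barrier less the acetyl member's, the gap reads -2.4 kcal/mol and then -2.8 kcal/mol: a move of 0.4 kcal/mol.

For the 189 pairs counted in this class, which 162 reactions make up, a single barrier moves by a median of 15.6 kcal/mol, the gap of a pair by a median of 0.5 kcal/mol, signs left aside; eight of ten gaps keep within 1.0 kcal/mol; the order that is called in electronic energy, in 117 pairs, stands in free energy in 98, is turned round in none and is too close to call in 19; the count holds this pair too.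

As for a further pair of this class, the gap in electronic energy carries over to free energy as it is, within 1.0 kcal/mol in eight cases of ten; a single barrier is another matter: its median move, 15.6 kcal/mol, is at least twice the gap's, 0.5 kcal/mol; these numbers are on the change of the kind of energy alone, not on how true the harmonic treatment is.

The gap of this pair moves by 0.4 kcal/mol, which lies within the 1.0 kcal/mol of eight in ten; the pair's order holds: the trifluoroacetyl member has the lower barrier in electronic energy and in free energy.

How often such an estimate holds was counted on some computed cases of the class; for further cases it may hold less often.

Outside that comparison, on the same geometries, the more reliable ωB97M-V/def2-TZVP gives electronic barriers of 14.6 kcal/mol for the acetyl member and 13.4 kcal/mol for the trifluoroacetyl member.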